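`O=[S:4]1(=O)[CH2:1][CH:7]=[CH:6][C@H:2]1F`

The one group that differs sits on C2: the fluoro member carries fluorine there, the chloro member chlorine. The two reactants are five-membered rings, `O=S1(=O)CC=C[C@H]1F` and `O=S1(=O)CC=C[C@H]1Cl`, each with a sulfur atom that bears two oxygens and a carbon-carbon double bond opposite that sulfur. The fluoro member runs as `O=[S:4]1(=O)[CH2:1][CH:7]=[CH:6][C@H:2]1F>>O=[S:4]=O.F/[CH:2]=[CH:6]\[CH:7]=[CH2:1]`, and the chloro member as `O=[S:4]1(=O)[CH2:1][CH:7]=[CH:6][C@H:2]1Cl>>O=[S:4]=O.Cl/[CH:2]=[CH:6]\[CH:7]=[CH2:1]`. The sulfur leaves with its two oxygens as `O=[S:4]=O`, and the four carbons remain as an open chain, `[CH2:1]=[CH:7]/[CH:6]=[CH:2]\F` or `[CH2:1]=[CH:7]/[CH:6]=[CH:2]\Cl`. Two bonds break, C1-S4 and C2-S4. In the same step, C1-C7 and C6-C2 rise to double bonds, and C7-C6 drops to a single bond.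

The halogen therefore stands directly on a reacting atom, at one end of a breaking bond. C1, the other carbon attached to S4, is a methylene carbon and bears hydrogens alone. Two questions are open. What does the exchange of fluorine for chlorine do to the barrier? And does its effect at the transition state stay at C2-S4, or does it reach C1-S4 as well?

For the energies, the level is ωB97M-V/def2-TZVP//B3LYP-D3(BJ)/def2-SVP in the gas phase and the energies are given in electronic energy, unless something else is named; a barrier is counted from the reactant at its lowest located minimum. From the fluoro member to the chloro member the barrier in electronic energy above the reactant at its lowest located minimum at ωB97M-V/def2-TZVP//B3LYP-D3(BJ)/def2-SVP in the gas phase goes up by 3.1 kcal/mol, from 31.9 kcal/mol to 35.0 kcal/mol.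

Now the transition states. The halogen is attached to C2. The bond to ask about next is C2-S4. In the calculation, C2-S4 at the transition state of the chloro member, 2.39 Å, is longer than that bond at the transition state of the fluoro member, 2.35 Å. The question then passes to the methylene carbon, and for that bond the optimised structures give this comparison: C1-S4 at the transition state of the chloro member, 2.28 Å, is longer than that bond at the transition state of the fluoro member, 2.22 Å.

How do the two breaking bonds stand within each member? In the fluoro member, C2-S4 at the transition state of the fluoro member, 2.35 Å, is longer than C1-S4, 2.22 Å. In the chloro member, C1-S4 at the transition state of the chloro member, 2.28 Å, is shorter than C2-S4, 2.39 Å.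

Distance is one measure, and bond order is another. Here, by bond order is meant the Wiberg bond order in the IAO basis, at B3LYP-D3(BJ)/def2-SVP. How far has each carbon-sulfur bond changed at the saddle point? Computed on that scale, the two members are about the same in the share of its change in bond order that C1-S4 has made and the share of its change in bond order that C2-S4 has made, all at the transition state. As for the place of the saddle point on the path, the transition state is central in both members.

Where does the step end, once both products have separated? For the two ends of the path, the reaction energy in electronic energy between the separate, relaxed molecules of the two sides at ωB97M-V/def2-TZVP//B3LYP-D3(BJ)/def2-SVP in the gas phase for the fluoro member, 10.8 kcal/mol, and that for the chloro member, 11.5 kcal/mol, are about the same.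

A second pair of barriers closes the comparison, for the reader to set beside the first: the barrier in electronic energy above the reactant at its lowest located minimum at B3LYP-D3(BJ)/def2-SVP in the gas phase for the fluoro member, 17.5 kcal/mol, is lower than that for the chloro member, 20.1 kcal/mol.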